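Which groups sit on the reacting atoms as drawn? The step reads `CC(C)c1ccc[c:7](-[c:2]2[n:1][o:5][c:6](=O)[o:4]2)c1>>CC(C)c1ccc[c:7]([N:1]=[C:2]=[O:4])c1.O=[C:6]=[O:5]`. C7 is a carbon of a benzene ring, with an isopropyl group meta to it, and the two ring carbons beside C7 each bear a hydrogen. C2 carries this aryl group through C7. C6 carries a carbonyl oxygen outside its ring. N1, O4 and O5 carry no substituent, and no reacting atom bears a hydrogen.

The step drawn here, read from left to right, is a loss of carbon dioxide from a dioxazolone to an isocyanate (the Lossen type).

What is the reactant? It is one neutral molecule of two rings, the benzene ring and the dioxazolone, joined through C7-C2. The dioxazolone is a five-membered ring of two carbons, two oxygens and one nitrogen. Read round from C2, its atoms run N1, O5, C6, O4 and back to C2.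

Which bonds break? Three do. C7-C2 breaks, and this parts the aryl group from C2. N1-O5 breaks, and this opens the dioxazolone between N1 and O5. C6-O4 breaks, and this parts C6 from O4. The isopropyl group and the other five carbons of the benzene ring take part in none of these changes.

Which bonds form or gain order? One bond forms: C7-N1 forms, joining the aryl carbon to the nitrogen. C2-O4 rises to a double bond. O5-C6 rises to a double bond.

What is new in the products? The aryl group now stands on N1 of an isocyanate, where C2 bears N1 and O4 alone. C6 now bears O5 and its carbonyl oxygen alone, as a separate molecule of carbon dioxide.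

On geometries from B3LYP-D3(BJ)/def2-SVP throughout: electronic energies in the gas phase, with barriers from the reactant at its lowest located minimum. This step's barrier is 42.2 kcal/mol at B3LYP-D3(BJ)/def2-SVP and 37.7 kcal/mol at B3LYP-D3(BJ)/def2-TZVP: it moves by -4.5 kcal/mol. In its class, 213 steps computed alike, the same change comes to -4.0 kcal/mol in the median and to between -4.5 kcal/mol and -3.1 kcal/mol in eight of ten: this step lies at the lower edge of that span. For a next step of this class computed alike: add the class's median to the barrier at B3LYP-D3(BJ)/def2-SVP and allow for 0.9 kcal/mol: in eight of ten or more of these steps the sum lay that near the barrier at B3LYP-D3(BJ)/def2-TZVP. For this step the sum is 38.2 kcal/mol and the barrier at B3LYP-D3(BJ)/def2-TZVP 37.7 kcal/mol: 0.5 kcal/mol apart, within the allowance; taken as it is, the barrier at B3LYP-D3(BJ)/def2-SVP misses that at B3LYP-D3(BJ)/def2-TZVP by 4.5 kcal/mol; this step is itself among the 213 steps counted. With the geometries unchanged, a better level, ωB97M-V/def2-TZVP, gives this step a barrier of 45.1 kcal/mol.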